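Groups at the reacting atoms, straight from the drawing of the step: `COc1cccc([C:6]#[N+:3][O-:9])c1.C[C:1]#[CH:7]>>COc1cccc(-[c:6]2[n:3][o:9][cH:7][c:1]2C)c1`. As drawn, from left to right, this step is a 1,3-dipolar cycloaddition of a nitrile oxide to an alkyne. On the left stand two molecules. One is a benzene ring with a methoxy group and, meta to it, the nitrile oxide group, a chain of C6, N3 and O9. C6 is bonded to the benzene ring, N3 carries a formal plus charge, and O9 is the terminal atom with a formal minus charge. The other molecule is propyne, `[CH:7]#[C:1]C`: C1 bears the methyl group and C7 bears one hydrogen. On the right stands one molecule, the isoxazole `COc1cccc(-[c:6]2[n:3][o:9][cH:7][c:1]2C)c1`, a ring of five atoms in the order C6, N3, O9, C7, C1, with no formal charges. Two bonds are new on the product side. C6-C1 forms between the nitrile oxide carbon and the methyl-bearing alkyne carbon. O9-C7 forms between the terminal oxygen and the hydrogen-bearing alkyne carbon. No bond breaks as drawn. C6-N3, drawn triple on the left, is a ring bond on the right. C1-C7, also drawn triple on the left, is a ring bond on the right as well. Both levels are run on one set of geometries, from B3LYP-D3(BJ)/def2-SVP; reaction energies are differences between the separate, relaxed molecules of the two sides; all energies are electronic energies in the gas phase. From M06-2X/def2-TZVP to ωB97M-V/def2-TZVP this step's reaction energy goes from -76.5 kcal/mol to -81.3 kcal/mol; that is a shift of -4.8 kcal/mol. For this class (231 counted steps), the median shift is -4.8 kcal/mol and eight of ten fall between -5.4 kcal/mol and -3.9 kcal/mol; this step, one of those counted, lies inside that span. For a further step of this class, take 4.8 kcal/mol off the value at M06-2X/def2-TZVP, and the result estimates its reaction energy at ωB97M-V/def2-TZVP, usually to within 0.9 kcal/mol (how far the span above reaches from its median); that margin is on the change of level alone. On this step -76.5 kcal/mol less 4.8 kcal/mol gives -81.3 kcal/mol, which is the value computed at ωB97M-V/def2-TZVP to the tenth.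

How often such an estimate holds was counted on some computed cases of the class; for further cases it may hold less often.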